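Reading the left side of `C/[N:3]=[CH:4]/[CH:1]=[CH:2]\[O:8][SiH:9](C)C>>C[N:3](/[CH:4]=[CH:1]\[CH:2]=[O:8])[SiH:9](C)C`, a dimethylsilyl group sits on oxygen O8 and a methyl group on nitrogen N3. As drawn, from left to right, this step is a 1,5-shift of a silyl group from oxygen to nitrogen. The molecule on the left is an imine and a silyl enol ether in one open chain. N3 has a double bond to C4, a carbon with one hydrogen. C4 is joined by a single bond to C1, and C1 by a double bond to C2. C2 bears one hydrogen and the oxygen O8, and O8 is singly bonded to Si9, which holds two methyl groups and one hydrogen. The molecule on the right is an aldehyde at C2, and its other end is an enamine whose nitrogen N3 bears the silyl group and the methyl group. The new bond is N3-Si9, and O8-Si9 is lost. C2-O8 rises to a double bond, and so does C4-C1. N3-C4 drops to a single bond, and so does C1-C2. Both levels are run on one set of geometries, from B3LYP-D3(BJ)/def2-SVP; electronic energies in the gas phase are used throughout; by reaction energy is meant the difference between the reactant and the product, each at its lowest located minimum. The reaction energy of this step is 1.3 kcal/mol at M06-2X/def2-TZVP, 0.0 kcal/mol at ωB97M-V/def2-TZVP, a shift of -1.3 kcal/mol. In this class, with 66 steps counted, shifts run from -2.1 kcal/mol to -0.7 kcal/mol in eight cases of ten, with a median of -1.4 kcal/mol; among those counted, this step lies inside that span. On a further step of the class, the class's rule gives that step's reaction energy at ωB97M-V/def2-TZVP as the one at M06-2X/def2-TZVP less 1.4 kcal/mol, allowing 0.7 kcal/mol, as far as that span reaches from the median; such a margin covers the move from one level to the other and says nothing of the error left at the second. Worked on this step, 1.3 kcal/mol less 1.4 kcal/mol makes -0.1 kcal/mol; the value computed at ωB97M-V/def2-TZVP is 0.0 kcal/mol; the difference, 0.1 kcal/mol, is inside the margin.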